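`CC(C)(C)/[CH:5]=[CH:2]/[CH2:8][SiH:6](C)C>>CC(C)(C)[C@H:5]([SiH:6](C)C)[CH:2]=[CH2:8]`

`C[SiH:6](C)[CH2:8]/[CH:2]=[CH:5]/c1cccc(C#N)c1>>C[SiH:6](C)[C@@H:5](c1cccc(C#N)c1)[CH:2]=[CH2:8]`

Each of the two reactions drawn here, read from left to right, is a 1,3-silyl shift of an allylsilane.

The single change between the two structures is the group on C5: a tert-butyl group in the tert-butyl member, a 3-cyanophenyl group in the 3-cyanophenyl member. Everything else in the two starting molecules is the same. Each has a silicon atom, Si6, carrying two methyl groups and one hydrogen. Si6 is bonded to the methylene carbon C8, C8 is bonded to C2, and C2 is joined to C5 by a carbon-carbon double bond. In both reactions Si6-C8 breaks and Si6-C5 forms. Along the three-carbon chain, C2-C5 drops to a single bond and C8-C2 rises to a double bond. The changed group therefore sits directly on a reacting atom, C5, the carbon that gains the bond to silicon. In the 3-cyanophenyl member, a ring carbon is what touches C5, and the cyano group stands further off, at the meta position of that ring. Each product has a terminal vinyl group, C2 and C8, on C5. C5 now also bears Si6, one hydrogen and the changed group, and it is drawn with one configuration.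

Both members' barriers are counted from the reactant at its lowest located minimum; no lower barrier is named where the two lie within 1.0 kcal/mol; the kind of energy and the level stay the same throughout: electronic energy, at B3LYP-D3(BJ)/def2-SVP; each structure is the one optimised in the gas phase, with the solvent model added by a single-point calculation.

In the gas phase one finds a barrier of 52.1 kcal/mol for the tert-butyl member and of 47.2 kcal/mol for the 3-cyanophenyl member; between the two lies a gap of 4.9 kcal/mol, the 3-cyanophenyl member being the lower.

The tert-butyl member's barrier stands at 51.6 kcal/mol and the 3-cyanophenyl member's at 45.7 kcal/mol in a conductor-like polarizable continuum model of acetonitrile: the 3-cyanophenyl member has the lower barrier, by 5.9 kcal/mol.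

Going from the gas phase to the conductor-like model of acetonitrile, the barrier of the tert-butyl member moves by -0.5 kcal/mol, that of the 3-cyanophenyl member by -1.5 kcal/mol; the 3-cyanophenyl member's barrier less the tert-butyl member's makes a gap of -4.9 kcal/mol before the change and of -5.9 kcal/mol after, a move of 1.0 kcal/mol.

Across 245 counted pairs of 186 reactions in this class, the same change of medium moves a barrier by 1.1 kcal/mol in the median and a pair's gap by 0.3 kcal/mol, sizes without sign; eight of ten gaps move by 0.9 kcal/mol or less; the order that is called in the gas phase, in 158 pairs, stands in the conductor-like model of acetonitrile in 152, is turned round in none and is too close to call in 6; the count takes in this pair too.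

As for a further pair of this class, the estimate of the gap in the conductor-like model of acetonitrile is the gap in the gas phase, to within 0.9 kcal/mol in eight cases of ten; a barrier by itself moves by 1.1 kcal/mol in the median, at least twice as far as a gap (0.3 kcal/mol); how true the continuum model is lies outside these numbers.

The gap of this pair moves by 1.0 kcal/mol, which lies beyond the 0.9 kcal/mol that covers eight cases of ten; the 3-cyanophenyl member has the lower barrier in the gas phase and in the conductor-like model of acetonitrile alike: the order holds.

How often such an estimate holds was counted on some computed cases of the class; for further cases it may hold less often.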